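The groups at the reacting atoms can be read from the drawing, `COC(=O)OC[C:6](C)=[O+:8][BH3-:5]>>COC(=O)OC[C@H:6](C)[O:8][BH2:5]`: the carbonyl carbon C6, which receives H5, bears a methyl group and a methylene group, and that methylene is tied through an oxygen to a methyl carbonate, while the carbonyl oxygen O8 is bonded to B5, which holds H5 and two further hydrogens. The step drawn here, read from left to right, is a hydride shift from boron to carbon in the Lewis adduct of a borane and a carbonyl compound. The reactant, `[BH3-:5][O+:8]=[C:6](C)COC(=O)OC`, is a single molecule, a ketone with a borane unit bound at its oxygen. O8 carries a formal positive charge and B5 a formal negative charge, and B5 has four neighbours. The product, `[BH2:5][O:8][C@@H:6](C)COC(=O)OC`, is also a single molecule, an alkoxyborane in which O8 joins the former carbonyl carbon to boron. One bond is new on the product side, H5-C6, and one is gone, B5-H5. C6-O8, drawn double on the reactant side, drops to a single bond. The product side shows O8 and B5 uncharged, with three neighbours at B5, and C6 has four neighbours in place of three. Those four are all different, which makes C6 a stereocentre, and the drawing gives it one configuration. Each reaction energy is the difference between the reactant and the product, each at its lowest located minimum: what the product side has, less what the reactant side has; the geometries, the harmonic frequencies and the energies all come from one level, B3LYP-D3(BJ)/def2-SVP in the gas phase; the class is one in which one molecule becomes another; free energies are for ideal gases at 298.15 K, each species at 1 atm. The correction of this step is +2.1 kcal/mol: its reaction energy is -33.9 kcal/mol in electronic energy and -31.8 kcal/mol in free energy. The correction splits into +2.5 kcal/mol from zero-point energy and thermal enthalpy and -0.4 kcal/mol from the entropy term. Class aside, over 14,077 computed steps in which one molecule becomes another, none larger than 26 non-hydrogen atoms, the correction has a median of 0.0 kcal/mol, and four in five lie between -1.7 kcal/mol and +2.8 kcal/mol; a step of an unknown class can go by its electronic reaction energy alone, give or take 2.8 kcal/mol. Narrowed to this class (253 counted steps) the median correction is +2.8 kcal/mol and four in five fall between +1.7 kcal/mol and +3.7 kcal/mol; this step's own correction lies inside that range. Knowing the class sharpens the estimate: add 2.8 kcal/mol to the electronic reaction energy of a further step to reach the one in free energy, margin 1.1 kcal/mol, as far as that range reaches from the median; the margins told here describe the correction's spread, not the reaction energy's accuracy. On this step the coarser rule adds nothing: -33.9 kcal/mol against -31.8 kcal/mol computed, 2.1 kcal/mol apart, inside the coarser rule's margin of 2.8 kcal/mol. By the class's median, -33.9 kcal/mol plus 2.8 kcal/mol, the estimate for this step is -31.1 kcal/mol: a gap of 0.7 kcal/mol to the computed -31.8 kcal/mol, inside the class's margin of 1.1 kcal/mol; the nearer estimate is the class's.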